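Bonds to settle. In `[CH:1]#[CH:5].C1CC([S:8][OH:6])C1>>C1CC([S@:8]([CH:5]=[CH2:1])=[O:6])C1` I have to make C1-H6 and C5-S8, and I have to break O6-H6. All of that belongs to one step. H6 leaves O6 and lands on C1. S8 picks up C5. O6 stays on S8.

Now the other reaction, `[CH:1]#[CH:5].C1COC([S:8][OH:6])O1>>C1COC([S@:8]([CH:5]=[CH2:1])=[O:6])O1`. The acetylene partner `[CH:1]#[CH:5]` is untouched. The sulfur partner has changed from `[OH:6][S:8]C1CCC1` to `[OH:6][S:8]C1OCCO1`. One group differs, and it sits directly on S8, the atom that takes on the new bond C5-S8. So the change is on a reacting atom, not next to one. The cyclobutyl group is a ring of four carbons. The 1,3-dioxolan-2-yl group is a ring of five atoms, three carbons and two oxygens. Both oxygens are bonded to the ring carbon that holds S8.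

I write down what is open. What does this swap do to the barrier? What happens at C5-S8, at O6-H6 and at C1-H6 in the transition state? Where does each reaction end?

I need energies now. Unless the sentence names something else, read every energy as electronic energy at ωB97M-V/def2-TZVP on geometries from B3LYP-D3(BJ)/def2-SVP in the gas phase and every barrier as measured from the separated molecules. The barrier comes next. In the calculation, going from the cyclobutyl member to the 1,3-dioxolan-2-yl member raises the barrier in electronic energy above the separated molecules at ωB97M-V/def2-TZVP//B3LYP-D3(BJ)/def2-SVP in the gas phase by 1.4 kcal/mol, from 13.2 kcal/mol to 14.6 kcal/mol.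

Now the transition states, bond by bond. For progress I need a scale: bond orders are Wiberg bond orders in the IAO basis, at B3LYP-D3(BJ)/def2-SVP. I start at S8, where the group sits. How long is C5-S8 in each member, and how much of its change in bond order has it made? I put those questions to O6-H6 and C1-H6 too. The two members are about the same in the C1-H6 distance, the C5-S8 distance, the O6-H6 distance, the share of its change in bond order that C1-H6 has made, the share of its change in bond order that C5-S8 has made and the share of its change in bond order that O6-H6 has made, all at the transition state.

Next, each member by itself. H6 is the atom in transit. How do O6-H6 and C1-H6 stand against each other? At the transition state of the cyclobutyl member, O6-H6 and C1-H6 are about equally far along, and O6-H6 and C1-H6 are about equally far along at the transition state of the 1,3-dioxolan-2-yl member. Where on the path do these saddle points stand? The transition state is early in both members.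

Now the ends of the two paths. The products are `[CH2:1]=[CH:5][S@:8](=[O:6])C1CCC1` and `[CH2:1]=[CH:5][S@:8](=[O:6])C1OCCO1`, each with S8 bonded to C5 and double-bonded to O6. For these two reactions, the reaction energy in electronic energy between the separate, relaxed molecules of the two sides at ωB97M-V/def2-TZVP//B3LYP-D3(BJ)/def2-SVP in the gas phase for the cyclobutyl member, -33.0 kcal/mol, is lower than that for the 1,3-dioxolan-2-yl member, -30.2 kcal/mol.

One thing remains: the barrier at the level used for the geometries. Computed there, the barrier in electronic energy above the separated molecules at B3LYP-D3(BJ)/def2-SVP in the gas phase for the cyclobutyl member, 7.5 kcal/mol, is lower than that for the 1,3-dioxolan-2-yl member, 8.9 kcal/mol.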